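What was the forecaster's first thought on seeing `CC1(C)[C@H](Cl)[C@@H:4]2[C:3](=O)[O:8][C@H:2]1[CH:9]=[CH:6]2>>O=[C:3]=[O:8].CC1(C)[C@H](Cl)[CH:4]=[CH:6][CH:9]=[CH:2]1`? It thought that the lactone bridge would leave the ring as carbon dioxide and that the remaining carbons would unfold into a cyclohexadiene.

As drawn, from left to right, this step is a retro-Diels-Alder loss of carbon dioxide from the bicyclic adduct of a 2-pyrone and an alkene.

Which bonds have to change? C3 carries the carbonyl oxygen and is joined to C4 and to O8, and O8 is joined to C2, so the lactone bridge ties C4 to C2. Another bridge, made of C6 and C9 with their double bond, links the same two carbons. A further one runs from C4 through the carbon bearing chlorine and then through the carbon bearing two methyl groups to C2. Two bonds break, C4-C3 and C2-O8. On the way to the products, C4-C6 and C9-C2 each rise to a double bond, C6-C9 drops to a single bond, and O8-C3 rises to a double bond.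

What barrier would a reader of these structures name? The forecaster assumed that nothing ionic or catalysed would take part. The new conjugated diene should ease the climb. The split into two molecules should ease it as well. Still, the forecaster reasoned that the compound would stay intact at room temperature.

What should the two breaking bonds look like at the transition state? They should stretch unequally. The forecaster reasoned that the carbon-oxygen bond at C2 would be the weaker and more polar one. It also thought that the lone pairs on the oxygen would help with the developing separation of charge. The forecaster expected that bond to run ahead and to be the longer of the two, with C4-C3 lagging slightly behind.

Where on the path should the transition state lie? The forecaster concluded that it would be central, since neither the cleavage nor the diene would be complete there.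

What energies does the calculation give? The level is ωB97M-V/def2-TZVP//B3LYP-D3(BJ)/def2-SVP in the gas phase, the energies are given in free energy (harmonic, 1 M) and a barrier is counted from the minimum at the reactant end of the path, unless something else is named. The balance of the step comes out as a -14.5 kcal/mol reaction energy at ωB97M-V/def2-TZVP//B3LYP-D3(BJ)/def2-SVP in the gas phase, in free energy (harmonic, 1 M), between the minima at the two ends of the path. The climb to the saddle point comes out as a 36.7 kcal/mol barrier at ωB97M-V/def2-TZVP//B3LYP-D3(BJ)/def2-SVP in the gas phase, in free energy (harmonic, 1 M), above the minimum at the reactant end of the path. The blind forecast of 32.0 kcal/mol for the barrier in free energy (harmonic, 1 M) above the minimum at the reactant end of the path at ωB97M-V/def2-TZVP//B3LYP-D3(BJ)/def2-SVP in the gas phase turned out 4.7 kcal/mol too low.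

Which distances does the optimised structure have? The carbon-carbon bond of the bridge starts at a C4-C3 distance of 1.53 Å at the reactant end of the path and stands at a C4-C3 distance of 1.80 Å at the transition state. The forecast of 2.08 Å for C4-C3 turned out 0.28 Å too long. The carbon-oxygen bond starts at a C2-O8 distance of 1.45 Å at the reactant end of the path and stands at a C2-O8 distance of 2.18 Å at the transition state. The forecast of 2.15 Å for C2-O8 turned out 0.03 Å too short, which counts as a hit.

What do the bond orders say of the same saddle point? The charges are IAO charges and the bond orders are of Wiberg's kind, in the IAO basis, at B3LYP-D3(BJ)/def2-SVP. The two breaking bonds carry a bond order of 0.57 for C4-C3 at the transition state and a bond order of 0.28 for C2-O8. Beside them stand a bond order of 1.26 for C4-C6, a bond order of 1.42 for C9-C2 and a bond order of 1.51 for O8-C3. The old double bond of the bridge has a bond order of 1.46 for C6-C9.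

Where on the path, then, does the saddle point stand? C4-C3 has made 39% of its change in bond order, and C2-O8 has made 70% of its change in bond order. The two breaking bonds have made 54% of their change in bond order on average. The structure has a synchronicity of 0.72 at the transition state. Along the path C2-O8 changes before C4-C3. The path has a single stage. The blind forecast that the transition state would be central holds: the saddle point is central.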